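On the reactant side there are two small molecules: `[CH3:1][CH3:9]` and `[H]/[N:3]=[N:2]\N`. To fix the names, partner A is `[CH3:1][CH3:9]`, which bears C1, H1, H9 and C9, and partner B is `[H]/[N:3]=[N:2]\N`, which bears N2 and N3. Partner A is a two-carbon chain with single bonds only; C1 and C9 are its two carbons, H1 sits on C1 and H9 sits on C9. Partner B is a chain of three nitrogens. N3 is the terminal nitrogen that carries one hydrogen, N2 is the middle nitrogen, doubly bonded to N3 and singly bonded to an amino group. The product side is `[CH2:1]=[CH2:9]` and `N[NH:2][NH2:3]`.

Reading from one drawing to the other, two hydrogens change hands. C1-H1 breaks and C9-H9 breaks. H1-N3 forms and H9-N2 forms. C9-C1 rises to a double bond, and N2-N3 drops to a single bond. At the transition state the reacting atoms, the two carbons, the two hydrogens and the two nitrogens, form a ring of six atoms.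

What do the two ends of the computed path look like? There, at either end of the path the molecules lie side by side in one complex.

What charge sits on each of the six named atoms at the three places?

Reactant end of the path, transition state, product end: in that order, the named atoms' IAO charges, at B3LYP-D3(BJ)/def2-SVP, in e: H9 0.13, 0.18, 0.23; C9 -0.37, -0.36, -0.28; C1 -0.37, -0.34, -0.28; H1 0.13, 0.19, 0.24; N3 -0.32, -0.35, -0.47; N2 0.02, -0.13, -0.22.

Which atom has changed by the greatest amount on the way up? In the calculation, among the named atoms N2 has become more negative by 0.15 e on the way to the transition state, more than any other. N2 is the middle nitrogen of partner B, the one flanked by N3 on one side and by the amino group on the other, and it is the atom to which H9 becomes bonded. How much of the whole change is in place at the top? By the computed charges, about half of the shift in charge on the named atoms is done by the transition state. Counted molecule by molecule, partner A has given up 0.23 e of charge at the transition state.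

Now the bonds. How far has each of the six come at the top of the path?

In the order reactant end of the path, transition state, product end, the bonds that change have these Wiberg orders (IAO basis, at B3LYP-D3(BJ)/def2-SVP): H9-N2 0.00, 0.48, 0.90; H1-N3 0.01, 0.60, 0.92; C9-H9 0.96, 0.45, 0.01; C1-H1 0.96, 0.33, 0.00; C9-C1 1.04, 1.37, 2.02; N2-N3 1.84, 1.30, 1.02.

Four of these bonds are made or broken outright, each of them a bond to H1 or to H9. Do the two hydrogen transfers keep pace with each other? In a single figure, the synchronicity at the transition state is 0.94: it is counted only over the bonds that form or break (H9-N2, H1-N3, C9-H9 and C1-H1), not over those that only change their order, and 1 would mean that all of them have gone through the same share of their change in bond order.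

What remains is the height of the climb. For this double hydrogen transfer the calculation finds a barrier of 59.2 kcal/mol in electronic energy above the separated molecules at ωB97M-V/def2-TZVP//B3LYP-D3(BJ)/def2-SVP in the gas phase.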